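`CO[C:11]1=[CH:2][C@H:9]2[C:10](=O)[O:8][C@:5]1(C(F)(F)F)[CH:7]=[CH:3]2>>O=[C:10]=[O:8].CO[c:11]1[c:5](C(F)(F)F)[cH:7][cH:3][cH:9][cH:2]1`

`CO[C:11]1=[CH:2][C@@H:9]2[CH:3]=[CH:7][C@@:5]1(C)[O:8][C:10]2=O>>CO[c:11]1[c:5](C)[cH:7][cH:3][cH:9][cH:2]1.O=[C:10]=[O:8]`

One class holds both reactions shown: taken from left to right as drawn, either one is a retro-Diels-Alder loss of carbon dioxide from the bicyclic adduct of a 2-pyrone and an alkyne.

The single change between the two structures is the group on C5: a trifluoromethyl group in the trifluoromethyl member, a methyl group in the methyl member. The left-hand side of each reaction is one bicyclic molecule. Its six-membered carbon ring runs through C5, C11, C2, C9, C3 and C7, holds two carbon-carbon double bonds and bears a methoxy group on C11. A two-atom bridge links C5 and C9: O8 is bonded to C5, C10 is bonded to C9, and C10 also bears a carbonyl oxygen. The right-hand side consists of two molecules: carbon dioxide, built from C10, O8 and the carbonyl oxygen, and a benzene ring built from the six ring carbons. Two bonds break, C9-C10 and C5-O8, and no new connection between atoms appears. O8-C10 rises to a double bond. In the ring, C9-C3, C9-C2, C7-C5 and C5-C11 gain double-bond character, and a benzene ring takes the place of the two separate double bonds. On the left-hand side the changed group is bonded directly to C5, an end of the breaking bond C5-O8. On the right-hand side it is bonded to the same atom, now a benzene ring carbon next to the methoxy-bearing C11. C9, an end of the other breaking bond, stands opposite C5 in the ring.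

One definition serves both members: right-hand side less left-hand side, taken between the separate, relaxed molecules of the two sides; the structures of reactants and products were optimised once, at B3LYP-D3(BJ)/def2-SVP, and their harmonic frequencies come from that level too; the level B3LYP-D3(BJ)/def2-SVP and the gas phase are common to the four reaction energies; lower means further towards the negative; at 1.0 kcal/mol or less apart, two reaction energies are too close to call; in the free energies the temperature is 298.15 K and each molecule is an ideal gas at 1 atm; where one molecule becomes two, vibration is traded for the free motion of a further molecule, and the entropy so gained puts the reaction energy in free energy below the electronic one.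

The reaction energies in electronic energy are -49.8 kcal/mol (the trifluoromethyl member) and -45.3 kcal/mol (the methyl member): the trifluoromethyl member is lower in reaction energy by 4.5 kcal/mol.

The trifluoromethyl member's reaction energy in free energy amounts to -63.2 kcal/mol, the methyl member's to -59.0 kcal/mol; the two differ by 4.2 kcal/mol, with the trifluoromethyl member the lower.

The methyl member's reaction energy less the trifluoromethyl member's equals the energy of an exchange on paper, in which the methyl member's reaction runs forwards and the trifluoromethyl member's backwards.

The shifts from electronic energy to free energy are -13.4 kcal/mol (the trifluoromethyl member) and -13.7 kcal/mol (the methyl member); the difference reads +4.5 kcal/mol in electronic energy and +4.2 kcal/mol in free energy and so changes by 0.3 kcal/mol.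

Within the class (326 counted pairs from 245 reactions), the median shift of a reaction energy is 13.4 kcal/mol in size, the median change of a difference 0.4 kcal/mol; eight in ten differences change by 0.8 kcal/mol or less; 247 pairs can be ranked in electronic energy, and in free energy the ranking is unchanged in 213, reversed in none and lost, as too close, in 34; that count includes this pair.

In the case of one more pair from this class, no correction is applied: the difference in electronic energy is taken over in free energy, and eight times out of ten that misses by 0.8 kcal/mol or less; of the 247 ranked pairs the ranking survives in 213; single reaction energies are shifted at least twice as much, 13.4 kcal/mol against 0.4 kcal/mol in the median; the accuracy of the harmonic treatment is not what these counts test.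

This pair: a change of 0.3 kcal/mol in the difference, within the 0.8 kcal/mol that covers eight pairs in ten; the trifluoromethyl member stays the lower member, in electronic energy and in free energy.

How often such an estimate holds was counted on some computed cases of the class; for further cases it may hold less often.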